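`C[C:2](=O)[O:4]/[C:6](C)=[C:8](/Br)[C:1](C(F)(F)F)=[O:5]>>C[C:2](=O)[O:5]/[C:1](C(F)(F)F)=[C:8](/Br)[C:6](C)=[O:4]`

`C[C:2](=O)[O:4]/[C:6](C)=[C:8](/C=O)[C:1](C(F)(F)F)=[O:5]>>C[C:2](=O)[O:5]/[C:1](C(F)(F)F)=[C:8](/C=O)[C:6](C)=[O:4]`

Read from left to right, both reactions drawn here are of one class: each is a 1,5-shift of an acyl group between the two oxygens of an enol ester of a 1,3-dicarbonyl compound.

The two structures differ at one place: C8 carries a bromine atom in the bromo member and a formyl group in the formyl member, and every other atom is drawn alike. As a synthetic chemist I read each reactant as an enol acetate. C6 bears a methyl group and the ester oxygen O4, and O4 carries the acetyl group through its carbonyl carbon C2. C6 is double-bonded to C8. On its other side C8 is bonded to C1, a ketone carbon that carries a trifluoromethyl group and the carbonyl oxygen O5. In both members the reacting atoms do the same thing: the new bond O5-C2 forms and O4-C2 breaks. In the skeleton as drawn, C1-C8 rises to a double bond, C6-O4 rises to a double bond, O5-C1 drops to a single bond and C8-C6 drops to a single bond. C8 gains no bond partner and loses none. It stands next to C1 and C6, two bonds from O4 and two bonds from O5, and the bromine atom or formyl group stays on it. Each product is again an enol acetate, now with the acetyl group on O5, at the carbon bearing the trifluoromethyl group, and C6 is a methyl ketone carbon with O4 as its carbonyl oxygen.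

Both kinds of energy rest on the geometries computed at B3LYP-D3(BJ)/def2-SVP, and the harmonic frequencies are computed there too; either member's barrier starts from the reactant at its lowest located minimum; the barriers are given at B3LYP-D3(BJ)/def2-SVP, in the gas phase, all of them; a gap is called only where it is larger than 1.0 kcal/mol; a free energy here means 298.15 K and an ideal gas at 1 atm for every molecule.

In electronic energy one finds a barrier of 13.4 kcal/mol for the bromo member and of 9.8 kcal/mol for the formyl member; the gap is 3.6 kcal/mol, and the lower barrier is the formyl member's.

In free energy the barrier is 14.4 kcal/mol for the bromo member and 10.9 kcal/mol for the formyl member: the two lie 3.5 kcal/mol apart, and the formyl member has the lower barrier.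

Between electronic energy and free energy the two barriers move by +1.0 kcal/mol (the bromo member) and +1.1 kcal/mol (the formyl member); the gap, the formyl member's barrier less the bromo member's, goes from -3.6 kcal/mol to -3.5 kcal/mol: a move of 0.1 kcal/mol.

With 311 pairs of 235 reactions of this class counted, a single barrier moves by a median of 0.6 kcal/mol, the gap of a pair by a median of 0.4 kcal/mol, signs left aside; eight of ten gaps stay within 0.7 kcal/mol; 175 of the pairs have a gap that is called in electronic energy: in free energy the order is kept in 148 of these, turned round in none and too close to call in 27; this pair is one of those counted.

Where a further pair of the class comes in, the gap in electronic energy stands for the gap in free energy, give or take 0.7 kcal/mol in eight cases of ten; a barrier by itself moves by 0.6 kcal/mol in the median, more than a gap (0.4 kcal/mol) but less than twice as far; none of these numbers says how accurate the harmonic treatment is.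

With 0.1 kcal/mol, the move of this pair's gap lies within the allowance of 0.7 kcal/mol; and the order stands: the lower barrier is the formyl member's in electronic energy and in free energy.

How often such an estimate holds was counted on some computed cases of the class; for further cases it may hold less often.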